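Which bonds have to be made and broken in `Cc1cc[n:1][c:9]([N:2]=[N+:3]=[N-:8])c1>>Cc1cc[n:1]2[c:9](c1)[n:2][n:3][n:8]2`?

As drawn, from left to right, this step is an azide-tetrazole ring closure.

The bond to make is N1-N8, and the drawing shows no bond that breaks. N1 is the ring nitrogen of a pyridine, with two ring neighbours and no substituent. C9 is the ring carbon next to it. C9 bears no hydrogen and carries the azide group, a chain of three nitrogens: N2 stands on C9, N3 in the middle has a formal positive charge, and N8 at the end has a formal negative charge. A methyl group stands on the ring carbon opposite N1. In the product a new five-membered ring closes, made of N1, C9, N2, N3 and N8, and it shares the N1-C9 edge with the six-membered ring. N1 now bears three ring bonds, C9-N2 gains double-bond character, and the drawn product carries no formal charges.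

The geometries come from B3LYP-D3(BJ)/def2-SVP; the barriers, electronic energies in the gas phase, count from the reactant at its lowest located minimum. From M06-2X/def2-TZVP to ωB97M-V/def2-TZVP this step's barrier goes from 23.3 kcal/mol to 19.8 kcal/mol: by -3.5 kcal/mol. For that change the class's median is -3.4 kcal/mol over 430 steps computed alike; eight of ten lie between -3.6 kcal/mol and -2.9 kcal/mol; this step lies inside that span. For a next step of this class computed alike, add the class's median to its barrier at M06-2X/def2-TZVP and allow 0.5 kcal/mol either way for the barrier at ωB97M-V/def2-TZVP: in the class itself that held for eight of ten or more of the steps. Taken as it is, this step's barrier at M06-2X/def2-TZVP misses the one at ωB97M-V/def2-TZVP by 3.5 kcal/mol; the sum with the median, 19.9 kcal/mol, is 0.1 kcal/mol off, within the allowance. This step is one of the 430 steps counted.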